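The reactant end of the path is the closed ring on the left of `N#C[C:6]1(C#N)[CH2:3][N:8]1c1cccc(Cl)c1>>N#C[C-:6](C#N)[N+:8](c1cccc(Cl)c1)=[CH2:3]`. That ring has three members: C3, C6 and N8. C3 is a methylene carbon with two hydrogens, and it is bonded to C6 and to N8. C6 carries the two cyano groups and has no hydrogen. N8 carries the phenyl ring with its chlorine substituent. All three ring atoms are neutral as drawn.

The step drawn here, read from left to right, is a ring opening of an aziridine to an azomethine ylide.

On the right of the arrow the ring is open. C3 keeps its two hydrogens and is bonded to N8 alone, through a double bond. N8 stands between C3 and C6 in a chain of three atoms and bears a formal plus charge, while C6, with both cyano groups in place, bears a formal minus charge. On the left, N8-C3 is drawn as a single bond of the ring. Two bonds change: C6-C3 breaks, and N8-C3 gains double-bond character. The chlorinated phenyl ring and the cyano groups are drawn the same on both sides.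

The bond to look at on the path is C6-C3. Unless something else is named, an energy here is an electronic energy at B3LYP-D3(BJ)/def2-SVP in the gas phase, and a barrier is counted from the minimum at the reactant end of the path. Bond orders are Wiberg bond orders in the IAO basis. What do C6 and C3 show on the climb? 48% into the stretch of the path in which the bonds change, the electronic energy at B3LYP-D3(BJ)/def2-SVP in the gas phase stands at 23.0 kcal/mol above the minimum at the reactant end of the path; C6-C3 is 1.91 Å long (bond order 0.64). At which point of the path does the change in C6-C3 reach its middle? C6-C3 is half changed at 58% of the stretch of the path in which the bonds change.

Between the two ends of the path stands the transition state. Where does it lie? The transition state lies at 64% of that stretch. What does that make of the transition state? Judged by how far the bond changes have come, the transition state is central. How high does it stand? The calculation gives a barrier in electronic energy above the minimum at the reactant end of the path at B3LYP-D3(BJ)/def2-SVP in the gas phase that comes to 24.7 kcal/mol. Beside it stands a barrier in electronic energy above the minimum at the reactant end of the path at ωB97M-V/def2-TZVP//B3LYP-D3(BJ)/def2-SVP in the gas phase that comes to 32.8 kcal/mol.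

Two bonds take part, C6-C3 and N8-C3. In how many stages do the bonds change? Along the path the bonds change in one stage.

The atoms to read once more are C3 and C6: 76% into the stretch of the path in which the bonds change, the electronic energy at B3LYP-D3(BJ)/def2-SVP in the gas phase stands at 24.0 kcal/mol above the minimum at the reactant end of the path; C6-C3 is 2.08 Å long (bond order 0.42). The point at 76% of that stretch is not the path's end: its energy stands 24.6 kcal/mol above the minimum at the product end of the path. The calculation finds a -0.6 kcal/mol reaction energy in electronic energy between the minima at the two ends of the path at B3LYP-D3(BJ)/def2-SVP in the gas phase. With the geometries unchanged, a better level, ωB97M-V/def2-TZVP, gives this step a reaction energy of +7.6 kcal/mol. In electronic energy the step is therefore uphill, not downhill.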